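`CCOC(=O)/[C:6]([C:7](C(F)(F)F)=[O:1])=[C:2](\C)[O:8][C:3](C)=O`

O1-C3 has to form and O8-C3 has to break in `CCOC(=O)/[C:6]([C:7](C(F)(F)F)=[O:1])=[C:2](\C)[O:8][C:3](C)=O>>CCOC(=O)/[C:6](=[C:7](\C(F)(F)F)[O:1][C:3](C)=O)[C:2](C)=[O:8]`. I take those two bonds as my starting point. C3 is the acetyl carbon. It begins on O8 and ends on O1. Now the skeleton around it. C2 carries a methyl group and O8. C7 carries the trifluoromethyl group and O1. C6 is bonded to both C2 and C7, and it also carries the ethyl ester group.

The drawing asks for a further change. C6-C2 drops to a single bond. C7-C6 rises to a double bond. C2-O8 rises to a double bond. O1-C7 drops to a single bond. I have the whole change in the drawn bonds now, and I can name it.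

The step drawn here, read from left to right, is a 1,5-shift of an acyl group between the two oxygens of an enol ester of a 1,3-dicarbonyl compound.

Next I pin down where the structures come from. The saddle point and the minima on both sides were optimised at B3LYP-D3(BJ)/def2-SVP in the gas phase. Every other level I use is a single point on those geometries. Two questions are open. How high is the barrier? How far does that number differ from level to level?

I begin at the geometry's own level. What follows is electronic energy at B3LYP-D3(BJ)/def2-SVP in the gas phase wherever nothing else is named, with each barrier counted from the reactant at its lowest located minimum.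

The step has a barrier of 12.7 kcal/mol in electronic energy above the reactant at its lowest located minimum at B3LYP-D3(BJ)/def2-SVP in the gas phase. I note the balance between the two sides as well, and the calculation has a reaction energy in electronic energy between the separate, relaxed molecules of the two sides at B3LYP-D3(BJ)/def2-SVP in the gas phase that comes to 3.3 kcal/mol.

That is my reference. I keep the geometries and turn to B3LYP/6-31G(d). What is the barrier now? The step has a barrier of 12.6 kcal/mol in electronic energy above the reactant at its lowest located minimum at B3LYP/6-31G(d)//B3LYP-D3(BJ)/def2-SVP in the gas phase. And the two sides? Here I find a reaction energy in electronic energy between the separate, relaxed molecules of the two sides at B3LYP/6-31G(d)//B3LYP-D3(BJ)/def2-SVP in the gas phase that comes to 3.3 kcal/mol. How far is this from my reference? Set against B3LYP-D3(BJ)/def2-SVP, B3LYP/6-31G(d)//B3LYP-D3(BJ)/def2-SVP moves the barrier, counted from the reactant at its lowest located minimum, by 0.1 kcal/mol, which counts as about the same, both in electronic energy in the gas phase.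

I move on to ωB97X-D/6-311+G(d,p). Same questions, same order. The step has a barrier of 15.7 kcal/mol in electronic energy above the reactant at its lowest located minimum at ωB97X-D/6-311+G(d,p)//B3LYP-D3(BJ)/def2-SVP in the gas phase. For the two sides I write down a reaction energy in electronic energy between the separate, relaxed molecules of the two sides at ωB97X-D/6-311+G(d,p)//B3LYP-D3(BJ)/def2-SVP in the gas phase that comes to 3.3 kcal/mol. Now the distance from my reference. Set against B3LYP-D3(BJ)/def2-SVP, ωB97X-D/6-311+G(d,p)//B3LYP-D3(BJ)/def2-SVP raises the barrier, counted from the reactant at its lowest located minimum, by 3.0 kcal/mol, both in electronic energy in the gas phase.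

One level remains, ωB97X-D/def2-TZVP, with its own basis set. The step has a barrier of 16.1 kcal/mol in electronic energy above the reactant at its lowest located minimum at ωB97X-D/def2-TZVP//B3LYP-D3(BJ)/def2-SVP in the gas phase. For the two sides I write down a reaction energy in electronic energy between the separate, relaxed molecules of the two sides at ωB97X-D/def2-TZVP//B3LYP-D3(BJ)/def2-SVP in the gas phase that comes to 3.1 kcal/mol. I finish with the same check against my reference. Set against B3LYP-D3(BJ)/def2-SVP, ωB97X-D/def2-TZVP//B3LYP-D3(BJ)/def2-SVP raises the barrier, counted from the reactant at its lowest located minimum, by 3.3 kcal/mol, both in electronic energy in the gas phase.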